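Both of today's paths start from one molecule, `COC(=O)c1ccc([C@H]2C=CCC(=O)O2)cc1`, and both give off carbon dioxide, `O=C=O`. Look at the labelled drawing, `COC(=O)c1ccc([C@H:5]2[CH:7]=[CH:9][CH2:8][C:4](=O)[O:1]2)cc1`. You see a benzene ring with a methyl ester group at one para position and a six-membered lactone at the other. Walk round that lactone with me. C5 carries the aryl group and is bonded to O1, O1 to the carbonyl carbon C4, C4 to the methylene carbon C8, and C8 to C9. C9 is double-bonded to C7, and C7 is bonded to C5.

What has to happen for carbon dioxide to leave? Two bonds break: C8-C4 and C5-O1. The carbon C4 departs with both of its oxygens, and O1-C4 rises to a double bond. The remaining four carbons become a diene: C8-C9 rises to a double bond, C7-C5 rises to a double bond, and C9-C7 drops to a single bond. All of this happens in the same step, and all of it is common to both paths.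

Where, then, is the fork? The bonds are identical, and the paths go by different names. Look at the double bond C7-C5 in each product. On the Z-alkene path, `COC(=O)c1ccc([C@H:5]2[CH:7]=[CH:9][CH2:8][C:4](=O)[O:1]2)cc1>>COC(=O)c1ccc(/[CH:5]=[CH:7]\[CH:9]=[CH2:8])cc1.O=[C:4]=[O:1]`, the diene `[CH2:8]=[CH:9]/[CH:7]=[CH:5]\c1ccc(C(=O)OC)cc1` has the aryl group and C9 on the same side of C7-C5. On the E-alkene path, `COC(=O)c1ccc([C@H:5]2[CH:7]=[CH:9][CH2:8][C:4](=O)[O:1]2)cc1>>COC(=O)c1ccc(/[CH:5]=[CH:7]/[CH:9]=[CH2:8])cc1.O=[C:4]=[O:1]`, the diene `C=C/C=C/c1ccc(C(=O)OC)cc1` has them on opposite sides.

One convention for the bonds, and then you have what you need: by bond order is meant the Wiberg bond order in the IAO basis, by charge the IAO charge, at B3LYP-D3(BJ)/def2-SVP. Now, what do you want to know? How high is each barrier? What separates the two transition states? And how far has each breaking bond gone in each of them?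

Take the Z-alkene path. How stretched are the two breaking bonds at its saddle point? The optimised structure has C8-C4 at 1.78 Å and C5-O1 at 2.25 Å at the Z-alkene transition state.

Now do the same for the E-alkene path, with the same two bonds in view. Here the calculation finds C8-C4 at 1.72 Å and C5-O1 at 2.22 Å at the E-alkene transition state.

You have the geometries, and it is time for the energies. Barriers are counted from the reactant at its lowest located minimum; unless something else is named they are given in electronic energy, in the gas phase, at ωB97M-V/def2-TZVP//B3LYP-D3(BJ)/def2-SVP. How high are the two saddle points? In the calculation, going from the E-alkene path to the Z-alkene path raises the barrier in electronic energy above the reactant at its lowest located minimum at ωB97M-V/def2-TZVP//B3LYP-D3(BJ)/def2-SVP in the gas phase by 6.8 kcal/mol, from 38.7 kcal/mol to 45.5 kcal/mol. What does that mean for the fork? The E-alkene path is favoured over the Z-alkene path, of the paths computed.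

What sets the two transition states apart? Begin with the carbon-carbon bond that is breaking. C8-C4 at the E-alkene transition state, 1.72 Å, is shorter than that bond at the Z-alkene transition state, 1.78 Å. And the carbon-oxygen bond, and the charges on the reacting atoms? The two paths are about the same in the C5-O1 distance, the charge on C8, the charge on C5, the charge on O1 and the charge on C4, all at the transition state.

Next, look inside each transition state. Which of the two breaking bonds has gone further? At the Z-alkene transition state, C8-C4 is less advanced than C5-O1, and at the E-alkene transition state, C8-C4 is less advanced than C5-O1. Where do the saddle points stand on the way from reactant to products? The transition state is central in both paths.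

How do the two sides of the reaction compare? Take each diene with its carbon dioxide and set them against the reactant. The reaction energy in electronic energy between the separate, relaxed molecules of the two sides at ωB97M-V/def2-TZVP//B3LYP-D3(BJ)/def2-SVP in the gas phase on the E-alkene path, -1.9 kcal/mol, is lower than that on the Z-alkene path, 0.4 kcal/mol.

Finally, place one more pair of barriers beside those you already have. The barrier in electronic energy above the reactant at its lowest located minimum at B3LYP-D3(BJ)/def2-SVP in the gas phase on the Z-alkene path, 37.5 kcal/mol, is higher than that on the E-alkene path, 31.4 kcal/mol.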